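What can be read off the drawing before any energy is asked for? The reactant `C[C:3](=O)[C:2](C)(C)[CH2:5][NH2:7]` carries an acetyl group whose carbonyl carbon is C3. C3 is bonded to C2, a carbon that also bears two methyl groups and the methylene carbon C5. C5 in turn holds the amino nitrogen N7. The products are `C[C:2](C)=[CH2:5]` and `C[C:3](=O)[NH2:7]`. To get there, C3-N7 forms, C2-C3 breaks, C5-N7 breaks, and C2-C5 rises to a double bond. The reacting atoms C2, C3, N7 and C5 close a ring of four atoms at the transition state.

What would one say from the structures alone? The forecaster reasoned that the lone pair on N7 would attack the carbonyl carbon C3 as in a carbonyl addition. It thought the carbonyl oxygen could take up the developing negative charge, so that C3 would become transiently tetrahedral. The forecaster expected this addition to be essentially complete before C2-C3 and C5-N7 let go in a second, distinct phase. The transition state should then come late on the path, looking like the four-membered adduct. The forecaster argued that the cramped four-centre arrangement would set the barrier, and it guessed a value typical of neutral rearrangements of that kind.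

Two conventions have to be known before any number can be weighed. On energies, what follows is electronic energy at B3LYP-D3(BJ)/def2-SVP in the gas phase wherever nothing else is named, with each barrier counted from the minimum at the reactant end of the path. On bonding, by bond order is meant the Wiberg bond order in the IAO basis.

Now the path itself, from the reactant end. The thing to look at is the nitrogen and its distance to the carbonyl carbon, beside the two bonds that must go. 26% into the stretch of the path in which the bonds change, the electronic energy at B3LYP-D3(BJ)/def2-SVP in the gas phase stands at 28.8 kcal/mol above the minimum at the reactant end of the path; C3-N7 is 1.81 Å long (bond order 0.42), C2-C3 is 1.69 Å long (0.82), C5-N7 is 1.49 Å long (0.97).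

Where does the top of the path lie? In the calculation, the transition state comes at 60% of the stretch of the path in which the bonds change. How high is it? The climb comes out as a barrier of 60.3 kcal/mol in electronic energy above the minimum at the reactant end of the path at B3LYP-D3(BJ)/def2-SVP in the gas phase. A second level on the same geometry gives a barrier of 66.1 kcal/mol in electronic energy above the minimum at the reactant end of the path at ωB97M-V/def2-TZVP//B3LYP-D3(BJ)/def2-SVP in the gas phase. As to the height, the blind forecast of 62.0 kcal/mol for the barrier in electronic energy above the minimum at the reactant end of the path at B3LYP-D3(BJ)/def2-SVP in the gas phase was 1.7 kcal/mol too high, which counts as a hit. On the place of the saddle point, the blind forecast that the transition state would be late does not hold: judged by how far the bond changes have come, the transition state is central.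

What remains of the old bonds beyond the top? The atoms to watch are C2 and C5, each against its departing partner. 77% into the stretch of the path in which the bonds change, the electronic energy at B3LYP-D3(BJ)/def2-SVP in the gas phase stands at 48.7 kcal/mol above the minimum at the reactant end of the path; C3-N7 is 1.49 Å long (bond order 0.93), C2-C3 is 2.27 Å long (0.13), C5-N7 is 2.12 Å long (0.15).

Do the bonds change one by one? The computed markers are these: C3-N7 is half changed at 40% of the stretch of the path in which the bonds change, C2-C3 is half changed at 56% of that stretch, and C5-N7 is half changed at 60% of that stretch. The blind forecast that C3-N7 would change before C2-C3 along the path has the numbers leaning in its favour: they put C3-N7 ahead, though not by enough on every measure for a firm call. There is still the question of how the path is divided: the forecast that the path would run in two stages does not hold: the path runs in one stage.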